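The trifluoromethyl member: `C[N+:1](=[CH2:5])[N-:9]C(=O)C(F)(F)F.Clc1ccc([C:3]#[CH:8])cc1>>C[N:1]1[CH2:5][CH:8]=[C:3](c2ccc(Cl)cc2)[N:9]1C(=O)C(F)(F)F`. The methoxy member: `COC(=O)[N-:9][N+:1](C)=[CH2:5].Clc1ccc([C:3]#[CH:8])cc1>>COC(=O)[N:9]1[N:1](C)[CH2:5][CH:8]=[C:3]1c1ccc(Cl)cc1`. The two reactions drawn here belong to one class: read from left to right, each is a 1,3-dipolar cycloaddition of an azomethine imine to an alkyne.

The single change between the two structures lies at the carbonyl group on N9: the trifluoromethyl member carries a trifluoromethyl group on the carbonyl carbon, and the methoxy member carries a methoxy group there. The carbonyl carbon is bonded directly to N9, an atom that acquires a new bond, so the changed group stands one atom beyond N9, outside the reacting atoms. The rest of the drawing is identical in the two members. In each azomethine imine, N1 has the formal positive charge, bears a methyl group and is double-bonded to the methylene carbon C5. N1 is singly bonded to N9, which has the formal negative charge. The alkyne is terminal: C8 bears a hydrogen, and C3 bears a benzene ring with chlorine para to the alkyne. In both reactions two bonds form, C5-C8 and N9-C3, and no bond breaks. C5-N1 drops to a single bond. C8-C3, a triple bond in the alkyne, is a double bond in the product. The formal charges on N1 and N9 are absent from the product. Each product holds a five-membered ring with two adjacent nitrogens and one ring double bond. Its ring atoms run N1, C5, C8, C3, N9, with the benzene ring on C3, the carbonyl group on N9 and the methyl group on N1.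

For either member a barrier is the height above the separated molecules; the numbers compared are electronic energies in the gas phase; no structure is optimised anew for either level: the geometries are those of B3LYP-D3(BJ)/def2-SVP; two barriers that lie 1.0 kcal/mol or less apart count as too close to call. At M06-2X/def2-TZVP, the trifluoromethyl member has a barrier of 10.6 kcal/mol and the methoxy member one of 9.5 kcal/mol; the methoxy member's is the lower by 1.1 kcal/mol. For the trifluoromethyl member the barrier at ωB97M-V/def2-TZVP is 10.4 kcal/mol, for the methoxy member it is 8.4 kcal/mol; the methoxy member's is the lower by 2.0 kcal/mol. Between M06-2X/def2-TZVP and ωB97M-V/def2-TZVP the two barriers move by -0.2 kcal/mol (the trifluoromethyl member) and -1.1 kcal/mol (the methoxy member); with its sign, as the methoxy member's barrier less the trifluoromethyl member's, the gap reads -1.1 kcal/mol and then -2.0 kcal/mol: a move of 0.9 kcal/mol. With 158 pairs of 167 reactions of this class counted, a single barrier moves by a median of 1.0 kcal/mol, the gap of a pair by a median of 0.2 kcal/mol, signs left aside; eight of ten gaps stay within 0.3 kcal/mol; the order that is called at M06-2X/def2-TZVP, in 119 pairs, stands at ωB97M-V/def2-TZVP in 119, is turned round in none and is too close to call in none; this pair is one of those counted. Where a further pair of the class comes in, take the gap at M06-2X/def2-TZVP as the estimate of the gap at ωB97M-V/def2-TZVP, usually to within 0.3 kcal/mol; a single barrier is another matter: its median move, 1.0 kcal/mol, is at least twice the gap's, 0.2 kcal/mol; none of these numbers says how accurate either level is. This pair's gap moves by 0.9 kcal/mol, beyond the allowance of 0.3 kcal/mol; and the order stands: the lower barrier is the methoxy member's at M06-2X/def2-TZVP and at ωB97M-V/def2-TZVP.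

How often such an estimate holds was counted on some computed cases of the class; for further cases it may hold less often.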